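Which bonds have to be made and broken to take `C[N+:1](C)([C@@H:7](CCC(F)F)[CH3:2])[O-:3]>>FC(F)CC[CH:7]=[CH2:2].C[N:1](C)[OH:3]` from left to right?

The step drawn here, read from left to right, is a Cope elimination. Start with the bonds. The product side has one new single bond, H2-O3, and two bonds of the reactant are gone, H2-C2 and C7-N1. Between the same two carbons, C2-C7 rises to a double bond.

Now the molecules that carry these bonds. The left side holds a single molecule, an amine oxide. N1 has a formal positive charge and four bonds, and O3, bonded to it, has a formal negative charge. Two of the bonds at N1 go to methyl groups. C7 is a stereocentre and carries a chain that ends in a difluoromethyl group, three bonds away. C2 begins as a methyl carbon, and H2 is one of its three hydrogens.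

The right side holds two neutral molecules. One is a terminal alkene, with C2 as its methylene end and the chain on C7, which is no longer a stereocentre. The other is a hydroxylamine, in which N1 has three bonds and O3 now carries the former H2. Neither formal charge of the amine oxide remains on this side. The bond from C7 to nitrogen has given way to a second bond from C7 to C2.

A single level serves throughout, B3LYP-D3(BJ)/def2-SVP in the gas phase, for geometries and harmonic frequencies too; throughout this class one molecule becomes two; for both reaction energies the reactant side's energy is taken off the product side's: a difference between the separate, relaxed molecules of the two sides; each species counts as an ideal gas at 1 atm, 298.15 K; what is called the entropy term is minus the temperature times the change of entropy: plus where entropy is lost, minus where it is gained. The correction of this step is -17.8 kcal/mol: its reaction energy is 9.3 kcal/mol in electronic energy and -8.5 kcal/mol in free energy. The entropy term alone comes to -14.8 kcal/mol: two molecules move and turn freely where one did, and what was vibration is now free motion; beside the entropy term stands -3.0 kcal/mol of zero-point energy and thermal enthalpy. Over all 8,900 computed steps in which one molecule becomes two, whatever their class, none larger than 27 non-hydrogen atoms, -15.2 kcal/mol is the median correction, and from -17.1 kcal/mol to -13.4 kcal/mol lie four in five; where no class is known, the rule by the count of molecules serves: take 15.2 kcal/mol off the electronic reaction energy and keep a margin of 1.9 kcal/mol. The margin is too narrow for some kinds of splitting, though, which take off about 18 kcal/mol. Taken by itself, this class has 86 counted steps with a median correction of -17.2 kcal/mol, and -18.5 kcal/mol to -16.3 kcal/mol holds four in five; this step's own correction lies inside that range. With the class known, take 17.2 kcal/mol off a further step's electronic reaction energy to get the one in free energy, with a margin of 1.3 kcal/mol, and at least four in five of the counted corrections lie that near the median; such a margin covers the correction alone and says nothing of how accurate either reaction energy is. Worked on this step, the rule by the count of molecules gives -5.9 kcal/mol; the calculation has -8.5 kcal/mol; the two lie 2.6 kcal/mol apart, outside the count's margin of 1.9 kcal/mol. The class's rule yields 9.3 kcal/mol less 17.2 kcal/mol, that is -7.9 kcal/mol, and leaves 0.6 kcal/mol to the computed -8.5 kcal/mol: inside the class's margin of 1.3 kcal/mol; on this step the class's rule is the closer of the two.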